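`C=C[N:6]=[N+:9]=[N-:7].FC(F)(F)C[C:8]#[CH:4]>>C=C[n:6]1[n:9][n:7][cH:4][c:8]1CC(F)(F)F`

`C=C[N:6]=[N+:9]=[N-:7].COC(=O)CC[C:8]#[CH:4]>>C=C[n:6]1[n:9][n:7][cH:4][c:8]1CCC(=O)OC`

As drawn, from left to right, either reaction is a 1,3-dipolar cycloaddition of an azide to an alkyne.

The single change between the two structures lies in the side chain of the alkyne: the trifluoromethyl member has a trifluoromethyl group where the (methoxycarbonyl)methyl member has a (methoxycarbonyl)methyl group, which ends in a methyl ester. The azide is the same molecule in both reactions. Its three nitrogen atoms form a chain, with N6 carrying a vinyl group, N9 in the centre with a formal positive charge, and N7 at the end with a formal negative charge. The partner is a terminal alkyne. C4 carries a hydrogen atom, and C8, joined to C4 by the triple bond, carries a methylene group. The changed group is bonded to this methylene carbon, one carbon away from C8, and stands on no reacting atom. In both reactions two bonds form, N6-C8 and N7-C4, and no bond breaks as drawn. N6, N9, N7, C4 and C8 close a five-membered ring of three nitrogen and two carbon atoms. Each product is a triazole with the vinyl group on N6, a hydrogen atom on C4, and the methylene-linked side chain on C8.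

Two barriers that lie 1.0 kcal/mol or less apart count as too close to call; either member's barrier starts from the separated molecules; the numbers compared are electronic energies at B3LYP-D3(BJ)/def2-SVP; no structure is optimised anew in the solvent model: the geometries are the gas-phase ones. In the gas phase, the trifluoromethyl member has a barrier of 13.9 kcal/mol and the (methoxycarbonyl)methyl member one of 12.6 kcal/mol, a gap of 1.3 kcal/mol with the (methoxycarbonyl)methyl member as the lower. The trifluoromethyl member's barrier stands at 15.3 kcal/mol and the (methoxycarbonyl)methyl member's at 15.0 kcal/mol in a conductor-like polarizable continuum model of acetonitrile; with 0.3 kcal/mol between the two, the barriers are too close to call. Going from the gas phase to the conductor-like model of acetonitrile, the barrier of the trifluoromethyl member moves by +1.4 kcal/mol, that of the (methoxycarbonyl)methyl member by +2.4 kcal/mol; the gap between the two, counted as the (methoxycarbonyl)methyl member's barrier less the trifluoromethyl member's, changes from -1.3 kcal/mol to -0.3 kcal/mol, by 1.0 kcal/mol. For the 420 pairs counted in this class, which 327 reactions make up, 2.0 kcal/mol is the median size of a barrier's move and 0.3 kcal/mol that of a gap's; eight of ten gaps move by 0.8 kcal/mol or less; 226 of the pairs have a gap that is called in the gas phase: in the conductor-like model of acetonitrile the order is kept in 185 of these, turned round in none and too close to call in 41; this pair is among those counted. Where a further pair of the class comes in, the estimate of the gap in the conductor-like model of acetonitrile is the gap in the gas phase, to within 0.8 kcal/mol in eight cases of ten; against a gap's 0.3 kcal/mol, a barrier's own median move is 2.0 kcal/mol: twice as much or more; the 0.8 kcal/mol comes from the spread of the gaps' moves and says nothing of the error of the continuum model. The gap of this pair moves by 1.0 kcal/mol, which lies beyond the 0.8 kcal/mol that covers eight cases of ten; and the order that is called in the gas phase cannot be called in the conductor-like model of acetonitrile.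

How often such an estimate holds was counted on some computed cases of the class; for further cases it may hold less often.

The gas-phase barriers are better taken from ωB97M-V/def2-TZVP, which on the same geometries gives 20.2 kcal/mol for the trifluoromethyl member and 19.7 kcal/mol for the (methoxycarbonyl)methyl member.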